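The 2-thienyl member: `CC[C:3](C)=[N+:4]=[N-:2].c1csc([C:6]#[CH:1])c1>>CC[C@:3]1(C)[N:4]=[N:2][C:6](c2cccs2)=[CH:1]1`

The methyl member: `CC[C:3](C)=[N+:4]=[N-:2].C[C:6]#[CH:1]>>CC[C@@:3]1(C)[N:4]=[N:2][C:6](C)=[CH:1]1`

The two reactions shown share their class: either one, taken from left to right as drawn, is a 1,3-dipolar cycloaddition of a diazo compound to an alkyne.

Both reactions have the same diazo compound on the left-hand side: C3 carries an ethyl group and a methyl group and is bonded to N4, which is bonded to the terminal atom N2. The partner on the left-hand side of each is a terminal alkyne, with a hydrogen on C1 and a triple bond C1-C6. The right-hand side of each is one molecule, a five-membered ring that runs C3, N4, N2, C6, C1 and back to C3. In the 2-thienyl member and the methyl member alike, the right-hand side has two bonds that the left-hand side lacks: C3-C1 forms, and N2-C6 forms. C3-N4 drops to a single bond, and C1-C6 drops to a double bond. No bond between two atoms is gone, and the formal charges drawn on N4 and N2 on the left-hand side are absent on the right-hand side. The one group that is changed stands on C6: the 2-thienyl member has a 2-thienyl group there, the methyl member a methyl group. On the left-hand side that group sits on an alkyne carbon; on the right-hand side it sits on the ring carbon between N2 and C1. On both sides C6 is an atom whose bonds change, and the group stands directly on it.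

Either member's reaction energy is a difference between the separate, relaxed molecules of the two sides: right-hand side less left-hand side; what is compared throughout is the reaction energy at B3LYP-D3(BJ)/def2-SVP in the gas phase; the four numbers rest on the structures optimised at B3LYP-D3(BJ)/def2-SVP, on which the harmonic frequencies are computed at the same level; two reaction energies within 1.0 kcal/mol of each other are too close to call; otherwise the more negative one is named as the lower; free energy is meant at 298.15 K, with each molecule as an ideal gas at 1 atm; a product that is one molecule has less free motion than the two reactants had, and only the free energy counts that loss of entropy.

In electronic energy, -58.1 kcal/mol is computed as the reaction energy of the 2-thienyl member, -56.3 kcal/mol as that of the methyl member: the 2-thienyl member is lower in reaction energy by 1.8 kcal/mol.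

In free energy the reaction energy of the 2-thienyl member is -39.2 kcal/mol and that of the methyl member -38.4 kcal/mol; with a difference of 0.8 kcal/mol no lower member is named.

The difference, the methyl member's reaction energy less the 2-thienyl member's, is what a formal exchange would cost or give: the methyl member's reaction forwards together with the 2-thienyl member's backwards.

From electronic energy to free energy, +18.9 kcal/mol is the shift of the 2-thienyl member's reaction energy and +17.9 kcal/mol that of the methyl member's; the difference between the two changes by 1.0 kcal/mol, from +1.8 kcal/mol to +0.8 kcal/mol.

For this class the count runs over 329 pairs, which draw on 315 reactions: the median sizes are 17.5 kcal/mol for the shift of a reaction energy and 0.5 kcal/mol for the change of a difference; in eight pairs out of ten the change stays at 1.3 kcal/mol or less; a lower member can be named in electronic energy in 261 pairs: in free energy the same member is lower in 231, the other in none, and the call is too close in 30; this pair was itself counted.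

If the pair is a new one of this class, take the difference as it stands in electronic energy and use that value in free energy: eight pairs out of ten stay within 1.3 kcal/mol; in 231 of the 261 ranked pairs the lower member stays the same; the 0.5 kcal/mol of a difference compares with 17.5 kcal/mol for a reaction energy on its own: at least double; the counts compare one setting with the other and give no verdict on the harmonic treatment.

The rule, applied to this pair, misses by 1.0 kcal/mol, within the 1.3 kcal/mol allowed; and a ranking is possible in electronic energy (the 2-thienyl member lower) but not in free energy.

How often such an estimate holds was counted on some computed cases of the class; for further cases it may hold less often.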